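Start with what sits on the reacting atoms in `[CH2:4]=[N+:6]=[N-:8].Clc1ccc(C[C:7]#[CH:3])cc1>>Clc1ccc(C[C:7]2=[CH:3][N:8]=[N:6][CH2:4]2)cc1`. In the diazo compound, C4 carries two hydrogens and is bonded to N6, which bears the formal positive charge. N8, at the other end, bears the formal negative charge and is bonded to N6 alone. The alkyne has one hydrogen on its end carbon C3. C7 carries a methylene group, and that methylene links it to a benzene ring with a chlorine para to the link.

Two bonds form: C4-C7 and N8-C3. In the drawn product a five-membered ring closes through C7, C3, N8, N6 and C4. The methylene with its chlorinated ring stays on C7, and C3 keeps its hydrogen. C4-N6 drops to a single bond. C7-C3, a triple bond on the left, stands as a double bond on the right. As drawn, from left to right, this step is a 1,3-dipolar cycloaddition of a diazo compound to an alkyne.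

At the saddle point the reacting atoms form a ring of five atoms. That saddle point and the minima on both sides were optimised at B3LYP-D3(BJ)/def2-SVP, in the gas phase. Every other level here is a single point on those same structures. Two things are open for anyone planning this step. How high is the barrier, and what is the reaction energy? And if I quote a barrier for this step, how far does the number depend on the level I quote it at?

What follows is electronic energy at B3LYP-D3(BJ)/def2-SVP in the gas phase, with each barrier counted from the separated molecules, wherever nothing else is named. The step faces a barrier that comes to 13.3 kcal/mol above the separated molecules, in electronic energy at B3LYP-D3(BJ)/def2-SVP in the gas phase. Beside it the calculation places a -54.9 kcal/mol reaction energy between the separate, relaxed molecules of the two sides, in electronic energy at B3LYP-D3(BJ)/def2-SVP in the gas phase.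

Next comes B3LYP-D3(BJ)/6-31G(d), which has another basis set. The step now has a barrier that comes to 11.3 kcal/mol above the separated molecules, in electronic energy at B3LYP-D3(BJ)/6-31G(d)//B3LYP-D3(BJ)/def2-SVP in the gas phase. Paired with it stands a -59.7 kcal/mol reaction energy between the separate, relaxed molecules of the two sides, in electronic energy at B3LYP-D3(BJ)/6-31G(d)//B3LYP-D3(BJ)/def2-SVP in the gas phase. Going from B3LYP-D3(BJ)/def2-SVP to B3LYP-D3(BJ)/6-31G(d)//B3LYP-D3(BJ)/def2-SVP, in electronic energy in the gas phase, lowers the barrier, counted from the separated molecules, by 2.0 kcal/mol.

The next level, B3LYP/6-31G(d), uses that same basis set with the dispersion term taken off. Here the step has a barrier that comes to 17.6 kcal/mol above the separated molecules, in electronic energy at B3LYP/6-31G(d)//B3LYP-D3(BJ)/def2-SVP in the gas phase. Alongside it comes a -54.2 kcal/mol reaction energy between the separate, relaxed molecules of the two sides, in electronic energy at B3LYP/6-31G(d)//B3LYP-D3(BJ)/def2-SVP in the gas phase. Going from B3LYP-D3(BJ)/def2-SVP to B3LYP/6-31G(d)//B3LYP-D3(BJ)/def2-SVP, in electronic energy in the gas phase, raises the barrier, counted from the separated molecules, by 4.3 kcal/mol.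

The remaining level has another functional and another basis set: M06-2X/def2-TZVP. On those same structures the step has a barrier that comes to 18.3 kcal/mol above the separated molecules, in electronic energy at M06-2X/def2-TZVP//B3LYP-D3(BJ)/def2-SVP in the gas phase. With it goes a -51.9 kcal/mol reaction energy between the separate, relaxed molecules of the two sides, in electronic energy at M06-2X/def2-TZVP//B3LYP-D3(BJ)/def2-SVP in the gas phase. Going from B3LYP-D3(BJ)/def2-SVP to M06-2X/def2-TZVP//B3LYP-D3(BJ)/def2-SVP, in electronic energy in the gas phase, raises the barrier, counted from the separated molecules, by 5.0 kcal/mol.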